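`Cl[C:3](=[CH2:1])[CH:5]=[O:9].C1C[CH:7]=[CH:4]1`

Student: This step joins two molecules into one; how far apart do its two reaction energies lie, and what margin do I keep on a further step?

Tutor: Start with the ring of six reacting atoms in which the bonds change, C1, C3, C5, O9, C7 and C4, in the reaction as drawn: `Cl[C:3](=[CH2:1])[CH:5]=[O:9].C1C[CH:7]=[CH:4]1>>Cl[C:3]1=[CH:5][O:9][C@@H:7]2CC[C@@H:4]2[CH2:1]1`. The step drawn here, read from left to right, is a hetero-Diels-Alder reaction of a heterodiene with an alkene. The heterodiene is `[CH2:1]=[C:3](Cl)[CH:5]=[O:9]`, an open chain with the methylene carbon C1 at one end and the carbonyl oxygen O9 at the other; a chlorine sits on C3, and C5 carries a hydrogen. The alkene is `[CH:7]1=[CH:4]CC1`, a four-membered ring whose double bond joins C4 and C7, each of which carries one hydrogen. The product is the single molecule `Cl[C:3]1=[CH:5][O:9][C@@H:7]2CC[C@@H:4]2[CH2:1]1`, in which a six-membered ring holding O9 and the four-membered ring share C4 and C7, both drawn as stereocentres. On the product side, C1-C4 forms and O9-C7 forms. C1-C3 drops to a single bond, C5-O9 drops to a single bond, and C4-C7 drops to a single bond, while C3-C5 rises to a double bond.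

Each reaction energy is the difference between the separate, relaxed molecules of the two sides: what the product side has, less what the reactant side has; everything here is at B3LYP-D3(BJ)/def2-SVP in the gas phase, the geometries and harmonic frequencies too; the class is one in which two molecules become one. This step's reaction energy is -38.0 kcal/mol in electronic energy and -32.3 kcal/mol with zero-point energy: a correction of +5.7 kcal/mol. Zero-point energy is what vibrations hold even at absolute zero; two molecules end as one, so free motion has turned into further vibrations, and the product side holds more zero-point energy. Whatever the class, over 22,029 computed steps in which two molecules become one, the largest with 28 non-hydrogen atoms, +4.5 kcal/mol is the median correction, and from +3.4 kcal/mol to +5.6 kcal/mol lie four in five; without a class to go by, the estimate is the electronic reaction energy plus 4.5 kcal/mol, give or take 1.1 kcal/mol. That margin comes from the classes counted, most of them cycloadditions, and holds less often outside them. Set apart as this class, 174 counted steps show a median correction of +5.3 kcal/mol, with +4.9 kcal/mol to +6.0 kcal/mol for four in five; this step lies inside that range. On a further step of the class the estimate of the reaction energy with zero-point energy is its electronic reaction energy plus 5.3 kcal/mol, give or take 0.7 kcal/mol, that range's farthest reach from its median; neither margin says how accurate a reaction energy is at this level: each measures the spread of the correction. For this step the coarser estimate is -33.5 kcal/mol, the computed value -32.3 kcal/mol: 1.2 kcal/mol away, outside the coarser rule's margin of 1.1 kcal/mol. With the class's median instead, -38.0 kcal/mol plus 5.3 kcal/mol makes -32.7 kcal/mol, 0.4 kcal/mol away from the computed -32.3 kcal/mol, inside the class's margin of 0.7 kcal/mol; the nearer estimate is the class's.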